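`C[C@H:5](c1ccc(C#N)cc1)/[CH:7]=[CH:8]\[CH:4]=[CH2:9]`

Start at C5 of the reactant. It carries four groups: a methyl, a para-cyanophenyl ring, the hydrogen H5 and the chain carbon C7. C7-C8 is a double bond, C8 is bonded to C4, and C4-C9 is a second double bond with C9 as a methylene end. The terminal carbon C9 has two hydrogens of its own.

One reaction as drawn is `C[C@H:5](c1ccc(C#N)cc1)/[CH:7]=[CH:8]\[CH:4]=[CH2:9]>>C/[C:5](c1ccc(C#N)cc1)=[CH:7]\[CH:8]=[CH:4]/[CH3:9]`, and the other is `C[C@@H:5](c1ccc(C#N)cc1)/[CH:7]=[CH:8]\[CH:4]=[CH2:9]>>C/[C:5](c1ccc(C#N)cc1)=[CH:7]/[CH:8]=[CH:4]\[CH3:9]`.

Which bonds change? Each reaction moves one hydrogen: H5-C5 breaks and H5-C9 forms. C5 and C9 stand at the two ends of the five-carbon chain C5, C7, C8, C4, C9, and H5 passes from one end of that chain to the other. The drawn double bonds change places as well. C5-C7 rises to a double bond, C7-C8 drops to a single bond, C8-C4 rises to a double bond and C4-C9 drops to a single bond. C9 ends as a methyl group that holds the former H5. Nothing in the ring or the cyano group is drawn as changing, and C5 keeps its methyl and its ring.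

What separates the two paths, then? Their bonds are identical, and each path goes by the name of its product. The two reactants are drawn as mirror images, with opposite handedness at C5, but either enantiomer can take either path. The EZ-alkenes path ends in `[CH3:9]/[CH:4]=[CH:8]\[CH:7]=[C:5](/C)c1ccc(C#N)cc1`, and the ZZ-alkenes path ends in `[CH3:9]/[CH:4]=[CH:8]\[CH:7]=[C:5](\C)c1ccc(C#N)cc1`. The new C8-C4 double bond is drawn with the same geometry in both products. The difference lies about the new C5-C7 double bond, where the methyl and the ring swap places.

The forecaster pictured a cyclic transition state with an inside and an outside position on C5. The group inside was thought to end up cis to C8 across the new double bond. The forecaster reasoned that the EZ-alkenes path would have the methyl inside and the ring outside. It reasoned that the ZZ-alkenes path would have the ring inside, and mistakenly placed that position near the hydrogen on C8, which points outward in such a transition state. The forecaster judged that a ring in the inside position would be penalised in a way that a methyl would escape. The forecaster thought that the cyano group would act on both paths equally. The forecaster expected that the EZ-alkenes path would have the lower barrier.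

Now the energies: what follows is electronic energy at ωB97M-V/def2-TZVP on geometries from B3LYP-D3(BJ)/def2-SVP in the gas phase, with each barrier counted from the reactant at its lowest located minimum, wherever nothing else is named. The blind forecast that the EZ-alkenes path would have the lower barrier does not hold: the barrier in electronic energy above the reactant at its lowest located minimum at ωB97M-V/def2-TZVP//B3LYP-D3(BJ)/def2-SVP in the gas phase on the ZZ-alkenes path, 37.8 kcal/mol, and that on the EZ-alkenes path, 36.9 kcal/mol, are about the same.

How far apart do the two barriers stand? The barrier in electronic energy above the reactant at its lowest located minimum at ωB97M-V/def2-TZVP//B3LYP-D3(BJ)/def2-SVP in the gas phase of the EZ-alkenes path and that of the ZZ-alkenes path lie 0.9 kcal/mol apart, which counts as about the same. On these figures, the EZ-alkenes path and the ZZ-alkenes path lie too close to name a winner.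

What do the saddle points look like on the way from C5 to C9? Charges are IAO charges and bond orders are Wiberg bond orders in the IAO basis, at B3LYP-D3(BJ)/def2-SVP. Along the reaction coordinate, the transition state is central in both paths. Turning to the migrating hydrogen, at the EZ-alkenes transition state, H5-C5 and H5-C9 are about equally far along. Set side by side, the two paths are about the same in the mean share of their change in bond order that the two forming and breaking bonds have made, the charge on H5, the charge on C5, the charge on C9 and the synchronicity, all at the transition state.

What does each path deliver at its end? Both products have their double bonds on C5-C7 and C8-C4, joined through C7-C8. The first reaction has a reaction energy on the EZ-alkenes path of -4.8 kcal/mol in electronic energy between the reactant and the product, each at its lowest located minimum at ωB97M-V/def2-TZVP//B3LYP-D3(BJ)/def2-SVP in the gas phase. The second has a reaction energy on the ZZ-alkenes path of -4.8 kcal/mol in electronic energy between the reactant and the product, each at its lowest located minimum at ωB97M-V/def2-TZVP//B3LYP-D3(BJ)/def2-SVP in the gas phase. For the two products, the reaction energy in electronic energy between the reactant and the product, each at its lowest located minimum at ωB97M-V/def2-TZVP//B3LYP-D3(BJ)/def2-SVP in the gas phase on the ZZ-alkenes path, -4.8 kcal/mol, and that on the EZ-alkenes path, -4.8 kcal/mol, are about the same.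

One more view of the pair comes from the geometry level itself. The first path has a barrier of 32.4 kcal/mol in electronic energy above the reactant at its lowest located minimum at B3LYP-D3(BJ)/def2-SVP in the gas phase on the EZ-alkenes path. The second path has a barrier of 33.2 kcal/mol in electronic energy above the reactant at its lowest located minimum at B3LYP-D3(BJ)/def2-SVP in the gas phase on the ZZ-alkenes path. Set as a pair, the barrier in electronic energy above the reactant at its lowest located minimum at B3LYP-D3(BJ)/def2-SVP in the gas phase on the ZZ-alkenes path, 33.2 kcal/mol, and that on the EZ-alkenes path, 32.4 kcal/mol, are about the same.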